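Which groups sit on or next to the reacting atoms of `Fc1ccc([N:5]=[N+:9]=[N-:8])cc1.C[C:4]#[C:6]CO>>C[c:4]1[n:5](-c2ccc(F)cc2)[n:9][n:8][c:6]1CO`? The azide `[N-:8]=[N+:9]=[N:5]c1ccc(F)cc1` has three nitrogens in a row: N5, N9 and N8. N5 carries a benzene ring, and that ring has a fluorine para to N5. N9, in the middle, carries the formal positive charge and bears no group. N8, at the end of the chain, carries the formal negative charge and bears no group either. The alkyne `C[C:4]#[C:6]CO` has a triple bond between C4 and C6. C4 carries a methyl group. C6 carries a hydroxymethyl group, so a methylene stands next to C6 and the hydroxyl sits on that methylene. Neither alkyne carbon bears a hydrogen.

As drawn, from left to right, this step is a 1,3-dipolar cycloaddition of an azide to an alkyne.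

Which atoms meet? The two end nitrogens of the azide meet the two carbons of the alkyne, and two bonds form: N5-C4 and N8-C6. N5, the nitrogen with the fluorinated ring, is joined to the carbon with the methyl group. N8, the nitrogen with no group, is joined to the carbon with the hydroxymethyl group. The other pairing of these four atoms is a different step and is set aside here.

Which bonds break? None do, as drawn. N5-N9 and N9-N8 link the azide chain, and C4-C6 links the alkyne carbons. All three remain, each as a bond of the new ring.

What does the product look like? In `C[c:4]1[c:6](CO)[n:8][n:9][n:5]1-c1ccc(F)cc1` the ring runs C4, N5, N9, N8, C6 and back to C4. The fluorinated ring on N5 and the methyl group on C4 stand on adjacent ring atoms. The hydroxymethyl group on C6 stands next to N8. N8 and N9 bear no group. The fluorine remains para to N5, and the hydroxyl remains on its methylene.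

What do the reacting atoms form on the way there? At the saddle point they form a ring of five atoms: C4, N5, N9, N8 and C6.

A bond's progress is the share made of its change in Wiberg bond order from end to end of the path; the energies, electronic, in the gas phase, at B3LYP-D3(BJ)/def2-SVP, count from the complex of the two partners. 21.6 kcal/mol up to the saddle point, -61.7 kcal/mol from end to end of the path. The saddle point in numbers: N5-C4 2.30 Å (bond order 0.23) and N8-C6 2.11 Å (bond order 0.32).

There the two forming bonds have come 21% of their way on the mean; in its class, 145 steps computed alike, the median is 22% and eight of ten lie between 21% and 24%: this step lies at the lower edge of that span, within a point of its end. Cut in two at their median reaction energy, -66.6 kcal/mol, these steps stand so: the more downhill half has its saddle points at a median of 21%, the other half at 22%: within a point of each other: in this class the two halves do not part; this step is of the less downhill half. Beside two other classes computed alike, from the most downhill on, each with its median reaction energy and the median of how far the bonds have come at its saddle points: this step's own class, 145 steps: -66.6 kcal/mol, 22%; 43 steps of the kind a retro-Diels-Alder loss of an alkene from a bicyclooctadiene to an arene: -10.3 kcal/mol, 50%; 32 steps of the kind a [2+2] cycloreversion of a cyclobutanone to a ketene and an alkene: +22.7 kcal/mol, 52%. Eight of ten or more of the steps of this step's class keep within 2 points of its median; allow for as much on a next step of the class.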